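In `N#CC[C:5](=[CH2:2])[CH2:4][O:9][C:6]#[N:1]>>N#CC[C:5]([CH2:2][N:1]=[C:6]=[O:9])=[CH2:4]`, N1-C2 forms. In the same step, O9-C4 breaks. The reactant is a cyanate: O9 links the methylene carbon C4 to C6, and C6 is triple-bonded to the terminal nitrogen N1. C4 is attached to C5, an alkene carbon whose double bond runs to the methylene end C2. C5 carries a third substituent, a cyanomethyl group. At the transition state the reacting atoms N1, C6, O9, C4, C5 and C2 form a ring of six atoms. On the carbon side of this ring, C5-C2 drops to a single bond and C4-C5 rises to a double bond, which makes C4 the new methylene end. On the other side, N1-C6 drops to a double bond and C6-O9 rises to a double bond, and the product bears an isocyanate group on C2.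

For this reaction's class there is a card (the numbers of one class's reactions, counted together), made from 34 reactions that we computed ourselves; as drawn, each is a [3,3]-sigmatropic rearrangement of an allylic cyanate or thiocyanate to an isocyanate or isothiocyanate; they all start from an allyl cyanate. From one of the card's reactions to the next the group on the middle allyl carbon of the cyanate changes; nothing else that is drawn differs among them. Measured from the minimum at the reactant end of the path, every barrier here is an electronic energy at ωB97M-V/def2-TZVP//B3LYP-D3(BJ)/def2-SVP in the gas phase. The card's barriers: median 20.0 kcal/mol; eight in ten from 18.8 kcal/mol to 23.4 kcal/mol. For a member left out, the estimate by the others' median lies 1.3 kcal/mol from its calculated barrier on the mean; it comes within two kcal/mol for 79% of the members. Left out in its turn, this reaction is given 20.0 kcal/mol. Calculated, this reaction's barrier is 20.5 kcal/mol. Of the card's barriers eight in ten fill a range, and this one lies inside it. At 0.5 kcal/mol too low, the estimate's miss is smaller than the card's mean error of 1.3 kcal/mol. At the saddle point, N1-C2 spans 2.33 Å to 2.44 Å over the card's middle eight tenths, is estimated at 2.41 Å and calculated at 2.40 Å; O9-C4 spans 1.97 Å to 2.07 Å over the card's middle eight tenths, is estimated at 2.02 Å and calculated at 2.00 Å.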